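The question is what path carries the reaction `C[C:7](N)([CH:6]=[C:3]=[O:8])[CH3:9]>>[O+:8]#[C-:3].C/[C:7](N)=[CH:6]\[CH3:9]`, and how high its barrier stands.

At the reactant end of the path stands `C[C:7]([CH3:9])(N)[CH:6]=[C:3]=[O:8]`. C7 carries four groups: the amino group, an unlabelled methyl group, the methyl group C9, and C6. C6 carries one hydrogen and is double-bonded to C3, and C3 is double-bonded to O8. O8 is bonded to C3 alone. On the other side of the arrow stand two molecules. In `[C-:3]#[O+:8]`, C3 and O8 form a molecule of their own, with a triple bond between them. In `[CH3:9]/[CH:6]=[C:7](\C)N`, C7 still carries the amino group and the unlabelled methyl group, and C6 carries its hydrogen and C9.

Reading the two sides against each other gives the bonds that change. C9-C6 forms. C6-C3 breaks. C7-C9 breaks. C7-C6 rises to a double bond, and C3-O8 rises to a triple bond. One bond forms and two break, so the methyl group C9 moves from C7 to C6, and C3 leaves with O8 as a separate molecule.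

That leaves four questions open. Where on the path does the transition state lie? How high does it stand? Does the path run through one stage or several? And do the three bonds that form or break change together or one after the other?

To follow the path, two conventions are needed. Energies are given in electronic energy at B3LYP-D3(BJ)/def2-SVP in the gas phase, unless something else is named, and a barrier is counted from the minimum at the reactant end of the path. By bond order is meant the Wiberg bond order in the IAO basis.

Three contacts are the ones to watch along the way: C9-C6, C6-C3 and C7-C9. The reading begins close to the reactant end of the stretch, with their lengths and bond orders. 3% into the stretch of the path in which the bonds change, the electronic energy at B3LYP-D3(BJ)/def2-SVP in the gas phase stands at 43.2 kcal/mol above the minimum at the reactant end of the path; C9-C6 is 2.16 Å long (bond order 0.05), C6-C3 is 1.33 Å long (1.71), C7-C9 is 1.75 Å long (0.86).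

The next place to look is the top of the climb, the saddle point. The transition state comes at 31% of the stretch of the path in which the bonds change. Judged by how far the bond changes have come, the transition state is central. For this saddle point the calculation gives a barrier of 79.5 kcal/mol in electronic energy above the minimum at the reactant end of the path at B3LYP-D3(BJ)/def2-SVP in the gas phase. Beside it stands a barrier of 82.6 kcal/mol in electronic energy above the minimum at the reactant end of the path at ωB97M-V/def2-TZVP//B3LYP-D3(BJ)/def2-SVP in the gas phase.

What about the shape of the whole path? The path has a single stage.

How do the three bonds compare along that path? C9-C6 is half changed at 32% of the stretch of the path in which the bonds change; C6-C3 is half changed at 43% of that stretch; C7-C9 is half changed at 28% of that stretch.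

The remaining place to look is the closing part of the stretch, at the same three contacts. 97% into the stretch of the path in which the bonds change, the electronic energy at B3LYP-D3(BJ)/def2-SVP in the gas phase stands at 27.3 kcal/mol above the minimum at the reactant end of the path; C9-C6 is 1.51 Å long (bond order 1.02), C6-C3 is 2.26 Å long (0.23), C7-C9 is 2.41 Å long (0.02). The point at 97% of that stretch is not the path's end: its energy stands 27.4 kcal/mol above the minimum at the product end of the path. The whole path comes out with a -0.1 kcal/mol reaction energy in electronic energy between the minima at the two ends of the path at B3LYP-D3(BJ)/def2-SVP in the gas phase.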